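Look at this reaction, and at the groups that stand on its reacting atoms: `[H]/N=[C:2](/[O:3][CH:7]=C)[O:4]N>>N=[C:2]=[O:3].C=[CH:7][O:4]N`. The steps of one class all share one pattern of changing bonds between the same elements; in this step a carbon-oxygen bond forms, two carbon-oxygen bonds break and a carbon-oxygen single bond becomes a double bond; the members are steps that start from one molecule, taken from two public data sets and computed anew. Membership goes by the changing bonds and by which of them share an atom, not by what else the molecule bears; the largest member has 10 non-hydrogen atoms.

What does the reactant hold? Its centre is C2, which carries three neighbours: a nitrogen joined by a double bond and bearing one hydrogen, and O3 and O4, each joined by a single bond. O3 links C2 to C7, and C7 is the inner carbon of a vinyl group, double-bonded to a methylene end. O4 carries an amino group through an oxygen-nitrogen single bond. Which bonds change? C7-O4 forms, C7-O3 breaks, C2-O4 breaks, and C2-O3 rises to a double bond. You can read C7 straight off the drawing: it is bonded to O3 on the left of the arrow and to O4 on the right. What do the reacting atoms make at the saddle point? A ring of four atoms: C2, O3, C7 and O4. What comes out? Two molecules: isocyanic acid, where C2 bears double bonds to its nitrogen and to O3, and a second molecule, where O4 bears C7 on one side and the amino nitrogen on the other.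

B3LYP-D3(BJ)/def2-SVP for energies, geometries and harmonic frequencies alike, an ideal gas at 298.15 K and 1 atm; in this class one molecule passes through the saddle point, and barriers count from the minimum at the reactant end of the path. Zero-point energy, thermal enthalpy and entropy all change on the way up; the first two changes, and minus the temperature times the third, make the electronic barrier a free energy of activation. In free energy the barrier of this step reads 56.7 kcal/mol, in electronic energy 58.2 kcal/mol: they differ by the correction, -1.5 kcal/mol. 110 steps counted for the class: a median correction of -2.1 kcal/mol, four in five between -3.4 kcal/mol and -0.9 kcal/mol; this step's correction lies inside that range. A margin of 1.3 kcal/mol around the electronic barrier less 2.1 kcal/mol took in at least four in five of these steps: keep it for a further step. For this step the median correction gives 56.1 kcal/mol, the computed barrier 56.7 kcal/mol: a gap of 0.6 kcal/mol, inside the margin.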